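Read as drawn, the reaction `O=[C:4]=[CH:3]F.CO[C:2](OC)=[CH2:5]>>CO[C:2]1(OC)[C@@H:3](F)[C:4](=O)[CH2:5]1` places two methoxy groups on one alkene carbon and a fluorine on one ketene carbon, and both of these carbons are reacting atoms. As drawn, from left to right, this step is a [2+2] cycloaddition of a ketene with an alkene to a cyclobutanone.

The ketene `O=[C:4]=[CH:3]F` is a cumulated chain of oxygen, C4 and C3. C4 has a double bond to the oxygen and a second double bond to C3, and it bears no other group. C3 bears the fluorine and one hydrogen. The alkene `CO[C:2](OC)=[CH2:5]` has its double bond between C5 and C2. C2 bears both methoxy groups, each attached through its oxygen, and has no hydrogen. C5 is a methylene end with two hydrogens and no other group. Each molecule thus brings one carbon with a singly bonded heteroatom substituent of its own, C3 and C2, and one carbon without one, C4 and C5.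

The drawn pairing joins the two substituted carbons to each other and the ketene's central carbon to the methylene end. Two bonds form: C3-C2 and C4-C5. C3-C4 drops to a single bond, and C5-C2 drops to a single bond. The carbon-oxygen double bond at C4 is drawn on both sides, and no bond breaks as drawn.

What is new in `CO[C:2]1(OC)[C@@H:3](F)[C:4](=O)[CH2:5]1` is a four-membered carbon ring, closed by those two new bonds. It holds a ketone at C4, the two methoxy groups at C2, a methylene at C5, and at C3 a stereocentre bearing fluorine and hydrogen, drawn as one configuration.

On geometries from B3LYP-D3(BJ)/def2-SVP throughout: electronic energies in the gas phase, with barriers from the complex of the two partners. A complex of the two molecules lies 6.1 kcal/mol below them at M06-2X/def2-TZVP, and the saddle point 1.6 kcal/mol below them: counted from the separated molecules the barrier would be negative, so the barriers here count from the complex. At M06-2X/def2-TZVP this step's barrier is 4.5 kcal/mol, at ωB97M-V/def2-TZVP 4.3 kcal/mol: a move by -0.2 kcal/mol. The class's own record, 94 steps computed alike: a median move of 0.0 kcal/mol, eight of ten from -0.6 kcal/mol to +0.6 kcal/mol: this step lies inside that span. Between M06-2X/def2-TZVP and ωB97M-V/def2-TZVP the class's median move is small, 0.0 kcal/mol: on a next step of this class computed alike it is the allowance that counts: 0.6 kcal/mol around the barrier at M06-2X/def2-TZVP with the median added, as in eight of ten or more of these steps. This step's own sum, 4.5 kcal/mol, misses its barrier at ωB97M-V/def2-TZVP by 0.2 kcal/mol: within the allowance; taken as it is, the barrier at M06-2X/def2-TZVP misses that at ωB97M-V/def2-TZVP by 0.2 kcal/mol; this step is itself among the 94 steps counted.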